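`Cl[C:7]#[N+:1][O-:4].COC(=O)[C:5]1=[CH:3]CCC1=O`

Both reactions join the same dipole, `[O-:4][N+:1]#[C:7]Cl`, to a five-membered cyclic enone. In the dipole C7 carries the chlorine, and O4 stands at the far end on N1. In the enone the double bond runs between C3, which bears one hydrogen, and C5, which is bonded to the ketone carbon of the ring. Two bonds form, C7-C3 and O4-C5, while C3-C5 drops to a single bond and C7-N1 drops from a triple to a double bond. The new ring holds five atoms, as in `COC(=O)[C@:5]12[O:4][N:1]=[C:7](Cl)[C@H:3]1CCC2=O`. The one structural change stands on C5 itself, an atom that takes up a new bond: `COC(=O)C1=CCCC1=O` has a methoxycarbonyl group there, and `CC1=CCCC1=O` has a methyl group.

The forecaster reasoned that electron density would be pushed toward C5 as C7 approached C3. It expected an ester and a ketone on one carbon to hold that density better than a methyl group and a ketone. The ester should also extend the conjugated acceptor system and lower the acceptor orbital of the alkene. Against this, the ester would give up part of its conjugation as C5 pyramidalized, and the methyl group should raise the donor orbital of the alkene slightly. The forecaster judged that the electronic help of the ester would outweigh these effects. It concluded that the methoxycarbonyl member should have the lower barrier, and it guessed a size for the gap.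

Energies are given in electronic energy at ωB97M-V/def2-TZVP//B3LYP-D3(BJ)/def2-SVP in the gas phase, unless something else is named, and a barrier is counted from the separated molecules. On the direction of the effect, the blind forecast that the methoxycarbonyl member would have the lower barrier holds: the barrier in electronic energy above the separated molecules at ωB97M-V/def2-TZVP//B3LYP-D3(BJ)/def2-SVP in the gas phase for the methoxycarbonyl member, 7.8 kcal/mol, is lower than that for the methyl member, 9.7 kcal/mol. The blind forecast of 1.5 kcal/mol for the gap by which the methoxycarbonyl member would lie below the other, both barriers taken in electronic energy above the separated molecules at ωB97M-V/def2-TZVP//B3LYP-D3(BJ)/def2-SVP in the gas phase, came out 0.4 kcal/mol too small, which counts as a hit. Read from one member to the other, the barrier in electronic energy above the separated molecules at ωB97M-V/def2-TZVP//B3LYP-D3(BJ)/def2-SVP in the gas phase of the methoxycarbonyl member lies 1.9 kcal/mol below that of the methyl member. The calculation also finds that the barrier in electronic energy above the separated molecules at B3LYP-D3(BJ)/def2-SVP in the gas phase for the methoxycarbonyl member, 1.9 kcal/mol, is lower than that for the methyl member, 3.9 kcal/mol.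

The varied group stands on C5. The bond to ask about next is O4-C5, the one that forms at that atom. In the optimised structures, O4-C5 at the transition state of the methoxycarbonyl member, 2.48 Å, is shorter than that bond at the transition state of the methyl member, 2.52 Å. At the other end of the former double bond, C7-C3 at the transition state of the methoxycarbonyl member, 2.17 Å, is shorter than that bond at the transition state of the methyl member, 2.24 Å. Progress along the two forming bonds comes next, and the bond orders are of Wiberg's kind, in the IAO basis, at B3LYP-D3(BJ)/def2-SVP. On this measure, the two members are about the same in the share of its change in bond order that C7-C3 has made and the share of its change in bond order that O4-C5 has made, all at the transition state. The transition state is early in both members. The step ends at the cycloadduct, and the reaction energy in electronic energy between the separate, relaxed molecules of the two sides at ωB97M-V/def2-TZVP//B3LYP-D3(BJ)/def2-SVP in the gas phase for the methoxycarbonyl member, -53.6 kcal/mol, is higher than that for the methyl member, -55.1 kcal/mol.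

Does the C7-C3 distance at the transition state go along with the barrier here?

In this pair the lower barrier in electronic energy above the separated molecules at ωB97M-V/def2-TZVP//B3LYP-D3(BJ)/def2-SVP in the gas phase goes with the shorter C7-C3 distance at the transition state.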